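First look, first thought: `n1(c([nH]c(=O)cc1)=O)[C@@H:4](C(NO)=O)OCCO.c1c2C([N:1]([O:9])C(c2ccc1)=O)=O>>O=c1[nH]c(=O)n([C:4](OCCO)C(=O)NO)cc1.[OH:9][N:1]1C(=O)c2c(cccc2)C1=O`. The forecaster saw the structures, the changing bonds, the method and the questions, but no number. This is a hydrogen atom transfer to the phthalimide N-oxyl radical.

I read the drawing before anything else. C4 carries H4, an ether oxygen, a ring nitrogen and a carbonyl carbon. O9 is bonded to N1. H4 leaves C4 and bonds to O9.

The forecaster thought the C4-H4 bond unusually weak. It reasoned that the ether oxygen and the ring nitrogen would donate lone-pair density into the developing radical. It reasoned that the carbonyl would accept that density. The forecaster expected this arrangement to stabilise the radical well. The forecaster expected the electrophilic oxyl radical to favour this carbon-hydrogen bond through polar charge transfer. It expected a cost all the same, for breaking the bond and for reorganising the imide oxygen. The forecaster argued that some stabilisation between the two partners might be lost at the saddle point. The forecaster judged the barrier from these gains and costs.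

The lengths came next for the forecaster. It expected the C4-H4 bond to be stretched at the saddle point. It expected the H4-O9 distance to be close to the C4-H4 distance. The forecaster reasoned that an oxygen-hydrogen bond was intrinsically the shorter kind. It concluded that near-equal distances would mean an early position.

I have the whole forecast now. I turn to the calculation.

The source of both energies and geometries is the neural network potential OrbMol v2. The potential was built to copy ωB97M-V with def2-TZVPD. A small network taught on like steps at the potential's target DFT level adjusted the electronic energies and left the geometries unchanged. For what follows, the scale is gas-phase electronic energy, from the two partners' complex.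

Energy is my first question. This step has a 24.8 kcal/mol barrier. The blind guess of 11.0 kcal/mol for the barrier came out 13.8 kcal/mol too low. A single arrangement and conformer of the partners was followed, and a lower one may exist.

I note a reaction energy of 3.7 kcal/mol, between the two end minima, where the products remain together as one complex. That settles the energies for me.

Now the geometry, and I begin on the imide side. Here I have an N1-O9 length of 1.25 Å at the start of the path, then N1-O9 measuring 1.32 Å at the transition state, then N1-O9 measuring 1.36 Å at the product end of the path.

Next the breaking bond. I find a C4-H4 separation of 1.09 Å at the path's start, and beside it C4-H4 measuring 1.33 Å at the saddle point. The forecast of 1.27 Å for C4-H4 proved 0.06 Å too short.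

One question remains, the forming bond. I read H4-O9 measuring 0.99 Å at the path's end, and beside it H4-O9 measuring 1.22 Å in the transition structure. The guess of 1.25 Å for H4-O9 was 0.03 Å too long. Electronic energies contain no zero-point energy, while a hydrogen moves in this step. Not drawn is a hydrogen bond at the end, from the former H4 to a carbonyl oxygen (three bonds from C4). The drawing leaves out a hydrogen bond from a hydrogen on nitrogen that stays on its atom to a carbonyl oxygen (two bonds from N1), present at all three points.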